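Let us start with what hangs on the reacting carbons in `C[C@@:5](c1ccccc1)([CH2:9][CH:6]=[CH2:1])[CH:3]=[CH2:8]`. C5 is quaternary: it carries a methyl group, a phenyl ring, the vinyl arm through C3 and the allyl arm through C9. C1 and C8 are both unsubstituted methylene ends of their alkenes. Drawn out, the six atoms C1, C6, C9, C5, C3 and C8 close a ring at the transition state, in the chair shape. C9-C5 breaks and C1-C8 forms. C6-C9 rises to a double bond and C5-C3 rises to a double bond. C1-C6 drops to a single bond and C3-C8 drops to a single bond. We end at `C/[C:5](c1ccccc1)=[CH:3]/[CH2:8][CH2:1][CH:6]=[CH2:9]`, where the new alkene at C5 stands next to the phenyl ring.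

What would one guess from the drawing alone? The forecaster reasoned that the phenyl group on C5 could delocalize developing radical character at that carbon, and it reasoned that the methyl group would help a little in the same direction. It expected no penalty for bringing the two unsubstituted ends together, so the barrier should lie below that of a bare diene. For the reaction energy, the forecaster argued that a more substituted alkene, conjugation with the ring and the loss of the quaternary carbon should all push toward product.

Now we need an energy, and first a convention: what follows is electronic energy at ωB97M-V/def2-TZVP on geometries from B3LYP-D3(BJ)/def2-SVP in the gas phase wherever nothing else is named, with each barrier counted from the reactant at its lowest located minimum. For the height of the saddle point the calculation gives a barrier of 38.1 kcal/mol in electronic energy above the reactant at its lowest located minimum at ωB97M-V/def2-TZVP//B3LYP-D3(BJ)/def2-SVP in the gas phase. On the barrier, the blind forecast of 29.0 kcal/mol for the barrier in electronic energy above the reactant at its lowest located minimum at ωB97M-V/def2-TZVP//B3LYP-D3(BJ)/def2-SVP in the gas phase came out 9.1 kcal/mol too low. For the balance of the two sides the calculation gives a reaction energy of -3.9 kcal/mol in electronic energy between the separate, relaxed molecules of the two sides at ωB97M-V/def2-TZVP//B3LYP-D3(BJ)/def2-SVP in the gas phase. On the reaction energy, the blind forecast of -11.0 kcal/mol for the reaction energy in electronic energy between the separate, relaxed molecules of the two sides at ωB97M-V/def2-TZVP//B3LYP-D3(BJ)/def2-SVP in the gas phase came out 7.1 kcal/mol too low.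

How does the same saddle point read at other levels? The calculation finds that on this one geometry the barrier in electronic energy above the reactant at its lowest located minimum in the gas phase comes to 30.6 kcal/mol at B3LYP-D3(BJ)/def2-SVP, 29.9 kcal/mol at B3LYP-D3(BJ)/6-31G(d), 35.3 kcal/mol at M06-2X/6-31G(d), 38.0 kcal/mol at ωB97X-D/def2-SVP and 38.1 kcal/mol at ωB97M-V/def2-TZVP. Against the geometry's own level, going from B3LYP-D3(BJ)/def2-SVP to B3LYP-D3(BJ)/6-31G(d)//B3LYP-D3(BJ)/def2-SVP, in electronic energy in the gas phase, moves the barrier by 0.7 kcal/mol, which counts as about the same. Next, going from B3LYP-D3(BJ)/def2-SVP to M06-2X/6-31G(d)//B3LYP-D3(BJ)/def2-SVP, in electronic energy in the gas phase, raises the barrier by 4.7 kcal/mol. Finally, going from B3LYP-D3(BJ)/def2-SVP to ωB97X-D/def2-SVP//B3LYP-D3(BJ)/def2-SVP, in electronic energy in the gas phase, raises the barrier by 7.4 kcal/mol.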